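`C[C:7](C)=[N+:3]=[N-:1].C[C:6]#[C:9]C(F)F`

Take the bonds that have to be made, C7-C9 and N1-C6, and read them off the reaction as drawn: `C[C:7](C)=[N+:3]=[N-:1].C[C:6]#[C:9]C(F)F>>C[C:7]1(C)[N:3]=[N:1][C:6](C)=[C:9]1C(F)F`. As drawn, from left to right, this step is a 1,3-dipolar cycloaddition of a diazo compound to an alkyne. What are the two molecules? On the left stands the diazo compound `C[C:7](C)=[N+:3]=[N-:1]`: C7 carries two methyl groups and a double bond to N3, N3 holds the formal plus charge, and the terminal N1 holds the formal minus charge. The other molecule, `C[C:6]#[C:9]C(F)F`, is an alkyne with its triple bond between C6 and C9. What sits at those two carbons? C6 bears a methyl group, and C9 bears a difluoromethyl group. Which bond breaks outright? None, as drawn: C7-N3 drops to a single bond, and C9-C6 drops to a double bond. What is new in the product, `C[C:6]1=[C:9](C(F)F)[C:7](C)(C)[N:3]=[N:1]1`? You now have a ring of five atoms with no formal charges. In it C7 bears two methyl groups, N3 and C9, while N1 is bonded to C6, and C6 and C9 keep their methyl and difluoromethyl groups on the ring double bond.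

The geometries come from B3LYP-D3(BJ)/def2-SVP; the barriers, electronic energies in the gas phase, count from the complex of the two partners. This step's barrier reads 15.3 kcal/mol at M06-2X/def2-TZVP and 14.5 kcal/mol at ωB97M-V/def2-TZVP, a move by -0.8 kcal/mol. In its class the 54 steps computed alike have a median move of -1.5 kcal/mol; the middle eight tenths reach from -2.1 kcal/mol to -1.1 kcal/mol: this step lies over the upper end of that span. The barrier at M06-2X/def2-TZVP with the class's median added came within 0.6 kcal/mol of the barrier at ωB97M-V/def2-TZVP in eight of ten or more of these steps: allow for as much on a next step of the class. This step's own barriers, 15.3 kcal/mol at M06-2X/def2-TZVP and 14.5 kcal/mol at ωB97M-V/def2-TZVP, differ by 0.8 kcal/mol; counting the median in, the sum is 13.8 kcal/mol, the distance 0.7 kcal/mol: outside the allowance. This step does not belong to the 54 steps counted.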